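`C[C:3]#[N+:9][CH2-:2].CCC[C:4]#[N:7]`

Two bonds to make, C3-C4 and C2-N7, and I read them straight off the drawn reaction: `C[C:3]#[N+:9][CH2-:2].CCC[C:4]#[N:7]>>CCC[C:4]1=[N:7][CH2:2][N:9]=[C:3]1C`. The step drawn here, read from left to right, is a 1,3-dipolar cycloaddition of a nitrile ylide to a nitrile.

Nothing in the drawing breaks outright. C4-N7 is a triple bond in the nitrile and a double bond in the product. C2-N9 is a plain line on both sides of the arrow, so the drawing gives it no change at all, and I leave it there for now.

Now the molecules, one at a time. The nitrile ylide is `[CH2-:2][N+:9]#[C:3]C`. Its reacting chain is C2, N9 and C3, three atoms in a row. C2 is a methylene end with two hydrogens and carries the formal negative charge. N9 sits in the middle and carries the formal positive charge, and it is triple-bonded to C3 as drawn. C3 bears a methyl group, and that is the one substituent on the ylide.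

The nitrile is `CCC[C:4]#[N:7]`, which brings two atoms, C4 and N7. C4 bears a propyl chain. N7 is the bare nitrile nitrogen, with C4 as its one neighbour.

Which end goes where: the methylene end C2 bonds to the nitrile nitrogen N7, and the methyl-bearing C3 bonds to the propyl-bearing C4. Note to self: keep this pairing straight, carbon to carbon at one side and carbon to nitrogen at the other.

The product is `CCC[C:4]1=[N:7][CH2:2][N:9]=[C:3]1C`, a five-membered ring of three carbons and two nitrogens, and it carries no formal charges. Walking round it by labels: C4, N7, C2, N9, C3, then back to C4. The ylide's carbon-nitrogen triple bond is drawn as a double bond in the product, so the ring holds two carbon-nitrogen double bonds. C3 keeps its methyl group and C4 keeps its propyl chain, and these two carbons are now bonded to each other. C2 keeps its two hydrogens and stands between N7 and N9.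

At B3LYP-D3(BJ)/def2-SVP in the gas phase: electronic energies, counted from the complex of the two partners; a bond's progress is the share made of its change in Wiberg bond order between the path's two ends. 12.9 kcal/mol up to the saddle point, -54.4 kcal/mol from end to end of the path. The saddle point in numbers: C3-C4 2.23 Å (bond order 0.29) and C2-N7 2.42 Å (bond order 0.21). The 32 steps of its class, computed alike, have a median of 23% for how far the two forming bonds have come at the saddle point, and eight of ten lie between 18% and 24%; here it is 24% on the mean: this step lies at the upper edge of that span, within a point of its end. Cut in two at their median reaction energy, -57.0 kcal/mol, these steps part so: the more downhill half has its saddle points at a median of 22%, the other half at 24%: in this class the bonds have come less far at the saddle points of the more downhill steps; this step is of the less downhill half. Beside two other classes computed alike, from the most downhill on, each with its median reaction energy and the median of how far the bonds have come at its saddle points: this step's own class, 32 steps: -57.0 kcal/mol, 23%; 202 steps of the kind a 1,3-dipolar cycloaddition of an azimine to an alkene: -29.3 kcal/mol, 39%; 114 steps of the kind a retro-Diels-Alder loss of an alkene from a bicyclooctadiene to an arene: -5.2 kcal/mol, 51%. A next step of this step's class has 5 points to allow for around the class's median: eight of ten or more of its steps keep within that; less far the more downhill that next step is.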